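In `CO[CH2:8][CH2:5][O:2][C:3](SC)=[S:1]>>CO[CH:8]=[CH2:5].CS[C:3](=[O:2])[SH:1]`, which bonds have to be made and which have to be broken?

The step drawn here, read from left to right, is a Chugaev elimination. One bond has to be made, H8-S1, and two have to be broken, H8-C8 and C5-O2. The left side is a single molecule, a xanthate: C3 carries the thione sulfur S1, a methylthio group and O2, and O2 links it to a chain of two carbons. C5 is the methylene carbon bound to O2, and C8 bears H8, a second hydrogen and a methoxy group. The right side has two molecules. One is methyl vinyl ether, `[CH2:5]=[CH:8]OC`, where C8-C5 rises to a double bond and the methoxy group sits on C8. The other is `CS[C:3](=[O:2])[SH:1]`, where O2-C3 rises to a double bond and C3-S1 drops to a single bond. At the transition state the reacting atoms form a ring of six atoms: H8, S1, C3, O2, C5 and C8.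

One set of geometries, optimised at B3LYP-D3(BJ)/def2-SVP, serves both levels; a reaction energy is the difference between the separate, relaxed molecules of the two sides; the comparison is of electronic energies in the gas phase. From B3LYP-D3(BJ)/def2-SVP to B3LYP-D3(BJ)/def2-TZVP this step's reaction energy goes from 8.3 kcal/mol to 3.5 kcal/mol; the shift is -4.8 kcal/mol. In this class, with 148 steps counted, the same change of level shifts the reaction energy by -5.9 kcal/mol in the median, by -7.3 kcal/mol to -5.0 kcal/mol in eight of ten; this step, one of those counted, lies over that span. On a further step of the class, take 5.9 kcal/mol off its reaction energy at B3LYP-D3(BJ)/def2-SVP to estimate the one at B3LYP-D3(BJ)/def2-TZVP, usually to within 1.4 kcal/mol (how far the span above reaches from its median); that margin is on the change of level alone. On this step: 8.3 kcal/mol less 5.9 kcal/mol gives 2.4 kcal/mol; the calculation at B3LYP-D3(BJ)/def2-TZVP has 3.5 kcal/mol, 1.1 kcal/mol away, inside the margin; since the margin is the span's longer side, a step beyond the end nearer the median can still lie inside it.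

How often such an estimate holds was counted on some computed cases of the class; for further cases it may hold less often.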